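Problem. The step is `C=[C:4]1[C:3](=O)O[CH:1]=[CH:9]1>>C=[C:4]=[CH:9][CH:1]1O[C:3]1=O`. Unless something else is named, an energy here is an electronic energy at B3LYP-D3/TZVP in the gas phase, and a barrier is counted from the reactant as the data set optimised it on its own. The energies are the RGD1 data set's own, at B3LYP-D3/TZVP; the set assigned the saddle point to this reaction with a trained classifier and reports no path followed from it at a DFT level; bond orders and charges are ours, at B3LYP-D3(BJ)/def2-SVP on the data set's geometries. How high is the barrier, and what are the C3-C1 and C3-C4 distances at the transition state?

Solution. What has to be known before any energy is asked for? The bonds. In the reactant, C3 is the carbonyl carbon of a five-membered lactone. It is bonded to C4, which carries the methylene group outside the ring, and to the ring oxygen. That oxygen is bonded to C1, and C1 is double-bonded to C9, which closes the ring at C4. In the product, C3 still holds its carbonyl oxygen and the ring oxygen, and its third neighbour is C1, so a three-membered lactone stands there. C4 has become the middle carbon of an allene. Read side by side, the two drawings give four changes. C3-C1 forms. C3-C4 breaks. C4-C9 rises to a double bond. C1-C9 drops to a single bond.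

Which atoms make up the reacting ring? C3, C4, C9 and C1, a ring of four atoms, with C3 changing its carbon partner across it.

How far apart are the atoms of the two bonds at the saddle point? The calculation gives 1.80 Å for C3-C1 and 2.14 Å for C3-C4 at the transition state.

What do these distances amount to as bonding? That question needs a definition: the charges are IAO charges and the bond orders are of Wiberg's kind, in the IAO basis, at B3LYP-D3(BJ)/def2-SVP on the data set's geometries. The calculation gives a bond order of 0.49 for C3-C1 at the transition state and a bond order of 0.33 for C3-C4. As shares of the change between the two sides, C3-C1 has made 51% of its change in bond order, and C3-C4 has made 67% of its change in bond order. Where does that place the saddle point? The transition state is central.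

Have the two carbon-carbon bonds of the backbone responded? For them the calculation gives a bond order of 1.57 for C4-C9 at the transition state and a bond order of 1.32 for C1-C9.

What does it cost to exchange a five-membered lactone for a three-membered one bearing an allene? The calculation gives a reaction energy of 45.8 kcal/mol in electronic energy at B3LYP-D3/TZVP in the gas phase (between the molecules of the two sides, each as the data set optimised it on its own).

How high is the climb to the four-membered saddle point? The calculation gives a barrier of 95.3 kcal/mol in electronic energy at B3LYP-D3/TZVP in the gas phase (above the reactant as the data set optimised it on its own).

And what protects the product against the way back? The calculation gives a reverse barrier of 49.6 kcal/mol in electronic energy at B3LYP-D3/TZVP in the gas phase (above the product as the data set optimised it on its own).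

The answer: a barrier of 95.3 kcal/mol in electronic energy at B3LYP-D3/TZVP in the gas phase (above the reactant as the data set optimised it on its own); C3-C1 at 1.80 Å and C3-C4 at 2.14 Å at the transition state.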